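`CCC(=O)[C:9]1=[CH:5][C@H:8]([SiH3:2])[CH:6]=[CH:4]1`

What sits on the reacting atoms? The ring has five carbons, and C8 is its one saturated member. C8 bears the silyl group and one hydrogen. Its two ring neighbours, C5 and C6, each carry one hydrogen and a double bond: C5 to C9, C6 to C4. C9 carries the propanoyl group, a ketone carbonyl with an ethyl end, and lies one carbon away from C8 through C5.

What changes? The step as drawn is `CCC(=O)[C:9]1=[CH:5][C@H:8]([SiH3:2])[CH:6]=[CH:4]1>>CCC(=O)[C:9]1=[CH:4][C@@H:6]([SiH3:2])[CH:8]=[CH:5]1`. The step drawn here, read from left to right, is a [1,5]-sigmatropic shift of a silyl group around a cyclopentadiene ring. Si2-C8 breaks and Si2-C6 forms. C8-C5 rises to a double bond and so does C4-C9, while C6-C4 and C9-C5 each drop to a single bond. The propanoyl group stays on C9, now one carbon away from the silicon-bearing carbon through C4.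

How high should the barrier be? The forecaster pictured silicon bridging C6 and C8 over a delocalized ring. It argued that the acyl group on C9 would stabilize both the starting diene and the saddle point. It expected a slightly greater gain at the saddle point because negative charge on the ring carbons could drain into the carbonyl. That would place the barrier a little below that of the bare silylcyclopentadiene shift.

And the two ends of the step? The forecaster reasoned that reactant and product were mirror images. It concluded that their electronic energies had to be identical.

What does the climb come to? Energies are given in electronic energy at ωB97M-V/def2-TZVP//B3LYP-D3(BJ)/def2-SVP in the gas phase, unless something else is named, and a barrier is counted from the reactant at its lowest located minimum. The calculation arrives at a barrier in electronic energy above the reactant at its lowest located minimum at ωB97M-V/def2-TZVP//B3LYP-D3(BJ)/def2-SVP in the gas phase that comes to 11.8 kcal/mol. The blind forecast of 14.0 kcal/mol for the barrier in electronic energy above the reactant at its lowest located minimum at ωB97M-V/def2-TZVP//B3LYP-D3(BJ)/def2-SVP in the gas phase was 2.2 kcal/mol too high.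

Does the height depend on the method? Keeping the structures of the saddle point and of the minima on both sides as B3LYP-D3(BJ)/def2-SVP gave them, the barrier in electronic energy above the reactant at its lowest located minimum in the gas phase is 13.3 kcal/mol at B3LYP-D3(BJ)/def2-SVP, 13.8 kcal/mol at B3LYP/6-31G(d), 11.2 kcal/mol at M06-2X/6-31G(d), 13.4 kcal/mol at ωB97X-D/def2-SVP and 11.8 kcal/mol at ωB97M-V/def2-TZVP. Three of these levels can be set directly against the one that supplied the geometries. With the first of them, in electronic energy in the gas phase, the change from B3LYP-D3(BJ)/def2-SVP to B3LYP/6-31G(d)//B3LYP-D3(BJ)/def2-SVP moves the barrier, counted from the reactant at its lowest located minimum, by 0.4 kcal/mol, which counts as about the same. With the second, in electronic energy in the gas phase, the change from B3LYP-D3(BJ)/def2-SVP to M06-2X/6-31G(d)//B3LYP-D3(BJ)/def2-SVP lowers the barrier, counted from the reactant at its lowest located minimum, by 2.1 kcal/mol. With the third, in electronic energy in the gas phase, the change from B3LYP-D3(BJ)/def2-SVP to ωB97X-D/def2-SVP//B3LYP-D3(BJ)/def2-SVP moves the barrier, counted from the reactant at its lowest located minimum, by 0.0 kcal/mol, which counts as about the same.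

Does a surrounding continuum matter? Going from the gas phase to a conductor-like polarizable continuum model of acetonitrile at B3LYP-D3(BJ)/def2-SVP, in electronic energy, moves the barrier, counted from the reactant at its lowest located minimum, by 0.4 kcal/mol, which counts as about the same. With the second model of that solvent, going from the gas phase to the SMD (solvation model based on density) continuum model of acetonitrile at B3LYP-D3(BJ)/def2-SVP, in electronic energy, moves the barrier, counted from the reactant at its lowest located minimum, by 0.3 kcal/mol, which counts as about the same. For the other solvent, going from the gas phase to a conductor-like polarizable continuum model of toluene at B3LYP-D3(BJ)/def2-SVP, in electronic energy, moves the barrier, counted from the reactant at its lowest located minimum, by 0.2 kcal/mol, which counts as about the same. With its second model, going from the gas phase to the SMD (solvation model based on density) continuum model of toluene at B3LYP-D3(BJ)/def2-SVP, in electronic energy, moves the barrier, counted from the reactant at its lowest located minimum, by 0.1 kcal/mol, which counts as about the same.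

Where does the step lead? The path shows a reaction energy of -0.7 kcal/mol in electronic energy between the minima at the two ends of the path at B3LYP-D3(BJ)/def2-SVP in the gas phase. It ends with a reaction energy of -0.7 kcal/mol in electronic energy between the minima at the two ends of the path at ωB97M-V/def2-TZVP//B3LYP-D3(BJ)/def2-SVP in the gas phase. The two sides have a reaction energy of -0.7 kcal/mol in electronic energy between the separate, relaxed molecules of the two sides at ωB97M-V/def2-TZVP//B3LYP-D3(BJ)/def2-SVP in the gas phase. The blind forecast of 0.3 kcal/mol for the reaction energy in electronic energy between the separate, relaxed molecules of the two sides at ωB97M-V/def2-TZVP//B3LYP-D3(BJ)/def2-SVP in the gas phase was 1.0 kcal/mol too high, which counts as a hit.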